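`C[C:7](=[S:5])[O:1][c:8]1ccccc1-c1ccccc1F`

C8-S5 has to be made and C8-O1 has to be broken in the reaction `C[C:7](=[S:5])[O:1][c:8]1ccccc1-c1ccccc1F>>C[C:7]([S:5][c:8]1ccccc1-c1ccccc1F)=[O:1]`.

The step drawn here, read from left to right, is a 1,3 shift of an aryl group from oxygen to sulfur in O-aryl thiono compounds.

What is the reactant built around? Its centre is C7, a carbon with three neighbours: a methyl group, S5 through a double bond and O1 through a single bond. C7 and S5 form a thiocarbonyl group. O1 has two neighbours, C7 and C8, and forms the bridge from that group to a benzene ring.

What sits at C8? This atom is a member of the benzene ring and bears no hydrogen; its neighbours are O1 and two ring carbons. One of those ring carbons carries a second benzene ring through a single bond. The second ring bears one fluorine atom, on a carbon next to the carbon of that link.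

Where do the two atoms of the new bond stand in the drawing? S5 and C8 are the ends of a chain of four atoms, S5, C7, O1 and C8, with no bond between them.

What is new in the product? C8 now bears S5, and S5 bridges C8 and C7. O1-C7 rises to a double bond, C7-S5 drops to a single bond, and O1 now has C7 as its one neighbour.

One level throughout, B3LYP-D3(BJ)/def2-SVP, geometries and harmonic frequencies included; 298.15 K, an ideal gas at 1 atm; in this class one molecule passes through the saddle point; each barrier is taken from the reactant at its lowest located minimum. To reach a free energy of activation the electronic barrier is corrected for zero-point energy, for thermal enthalpy and, through minus the temperature times its change, for entropy.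

In electronic energy the barrier is 42.0 kcal/mol, in free energy 40.8 kcal/mol: this step's correction comes to -1.2 kcal/mol. 253 steps of the class are counted: their median correction is -1.1 kcal/mol, and four of five run from -1.8 kcal/mol to -0.4 kcal/mol; this step's correction lies inside that range.

With only the electronic barrier of a further step in hand: take off 1.1 kcal/mol, keep 0.7 kcal/mol as margin; at least four of five counted steps lay inside. Here: 42.0 kcal/mol less 1.1 kcal/mol leaves 40.9 kcal/mol, against 40.8 kcal/mol computed: 0.1 kcal/mol apart, inside the margin.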